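I start with what is drawn. `CS(=O)(=O)[C:2]([CH:3]=[CH2:1])=[CH2:7].O=C[C:9](F)=[CH2:5]>>CS(=O)(=O)[C:2]1=[CH:3][CH2:1][C@:9](F)(C=O)[CH2:5][CH2:7]1` The diene here is `[CH2:1]=[CH:3][C:2](=[CH2:7])S(C)(=O)=O` and the dienophile is `[CH2:5]=[C:9](F)C=O`. C9 carries fluorine and the formyl group. C2 carries the methylsulfonyl group. Now I swap one thing. The other diene is `[CH2:1]=[CH:3][C:2](=[CH2:7])CC`, with an ethyl group on C2. The dienophile stays.

Two bonds form, C1-C9 and C7-C5. C2 forms neither of them. C2 stands next to C7, and C3 lies between C2 and C1. The varied group therefore sits next to a reacting atom. C3-C2 rises to a double bond. C1-C3, C2-C7 and C9-C5 each drop to a single bond.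

What should the group do? The forecaster reasoned that the aldehyde and the fluorine made the dienophile strongly electron-poor. It expected the barrier to depend mainly on how electron-rich the diene was. The ethyl group should donate weakly, and the forecaster took it to put extra density on C1, which is probably mistaken, as a donor on C2 mainly enriches C7. C1 would meet C9, which the forecaster mistook for the electrophilic end, though in this dienophile that end is C5. The forecaster judged the methylsulfonyl group a strong acceptor that would pull density out of the diene. It thought both partners would then be electron-poor. It expected the ethyl member to have the lower barrier and guessed a size for the gap.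

The setting, unless another is named: electronic energy, ωB97M-V/def2-TZVP//B3LYP-D3(BJ)/def2-SVP, the gas phase, with a barrier measured from the separated molecules. Each member's transition state is the exo one; the endo paths are not compared here. The blind forecast that the ethyl member would have the lower barrier does not hold: the barrier in electronic energy above the separated molecules at ωB97M-V/def2-TZVP//B3LYP-D3(BJ)/def2-SVP in the gas phase for the methylsulfonyl member, 15.1 kcal/mol, is lower than that for the ethyl member, 17.2 kcal/mol. In the calculation, the barrier in electronic energy above the separated molecules at ωB97M-V/def2-TZVP//B3LYP-D3(BJ)/def2-SVP in the gas phase of the methylsulfonyl member lies 2.1 kcal/mol below that of the ethyl member. The blind forecast of 3.0 kcal/mol for the gap by which the ethyl member would lie below the other, both barriers taken in electronic energy above the separated molecules at ωB97M-V/def2-TZVP//B3LYP-D3(BJ)/def2-SVP in the gas phase, came out 5.1 kcal/mol too large.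

I turn to the transition states. The bond orders are of Wiberg's kind, in the IAO basis and the charges are IAO charges, at B3LYP-D3(BJ)/def2-SVP. The group on C2 stands next to C7. I compare C7-C5 with C1-C9 in each member. I take the methylsulfonyl member now. At the transition state of the methylsulfonyl member, C1-C9 is less advanced than C7-C5. Then the ethyl member. At the transition state of the ethyl member, C1-C9 is less advanced than C7-C5. Where do the two stand on the path? The transition state is early in both members. I check the forming bonds and the charges as a set. The two members are about the same in the mean share of their change in bond order that the two forming bonds have made, the charge on C1, the charge on C7, the charge on C5 and the synchronicity, all at the transition state.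

One reacting atom remains. The calculation shows C9 with a charge of 0.25 e at the transition state of the methylsulfonyl member, and C9 with a charge of 0.23 e at the transition state of the ethyl member.

Where does the step end? The methylsulfonyl member closes to `CS(=O)(=O)C1=CC[C@](F)(C=O)CC1` and the ethyl member closes to `CCC1=CC[C@@](F)(C=O)CC1`. The reaction energy in electronic energy between the separate, relaxed molecules of the two sides at ωB97M-V/def2-TZVP//B3LYP-D3(BJ)/def2-SVP in the gas phase for the methylsulfonyl member, -53.3 kcal/mol, is lower than that for the ethyl member, -50.3 kcal/mol.

I have one more pair of barriers to read, at the level of the geometries. The barrier in electronic energy above the separated molecules at B3LYP-D3(BJ)/def2-SVP in the gas phase for the methylsulfonyl member, 7.8 kcal/mol, is lower than that for the ethyl member, 9.5 kcal/mol.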